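The formyl member: `C[SiH:6](C)[CH2:5][C:7](c1ccc(C=O)cc1)=[O:4]>>C[SiH:6](C)[O:4][C:7](c1ccc(C=O)cc1)=[CH2:5]`. The hydrogen member: `C[SiH:6](C)[CH2:5][C:7](c1ccccc1)=[O:4]>>C[SiH:6](C)[O:4][C:7](c1ccccc1)=[CH2:5]`. The two reactions shown share their class: either one, taken from left to right as drawn, is a 1,3-shift of a silyl group from carbon to oxygen.

Both reactions share one core: the four labelled atoms Si6, C5, C7 and O4, with a benzene ring on C7. On the left-hand side of each, Si6 carries two methyl groups and a hydrogen and is bonded to C5, a methylene carbon. C5 is bonded to C7, a ketone carbon double-bonded to O4. On the right-hand side, Si6 is bonded to O4, O4 is bonded to C7, and C5 is a terminal methylene carbon double-bonded to C7. Si6-O4 is the new bond, and Si6-C5 is lost. C5-C7 rises to a double bond, and C7-O4 drops to a single bond. The one changed group is on the ring. The formyl member has a formyl group on the ring carbon para to the carbon bonded to C7, and the hydrogen member has a hydrogen on that ring carbon. The position is the same on the left-hand and right-hand sides. The group stands on none of the atoms whose bonds change and next to none of them: it is further off, across the ring from C7.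

Reactants and products keep the structures optimised at B3LYP-D3(BJ)/def2-SVP, where their harmonic frequencies are computed as well; both reaction energies are defined alike: the difference between the reactant and the product, each at its lowest located minimum, with the left-hand side subtracted; lower means more negative or less positive, and a lower member is named only where the two differ by more than 1.0 kcal/mol; only the kind of energy changes; level and medium stay B3LYP-D3(BJ)/def2-SVP and the gas phase; free energy is meant at 298.15 K, with each molecule as an ideal gas at 1 atm. The formyl member has a reaction energy of -7.6 kcal/mol in electronic energy, the hydrogen member one of -5.8 kcal/mol, so that the formyl member lies 1.8 kcal/mol lower. The formyl member's reaction energy in free energy amounts to -7.4 kcal/mol, the hydrogen member's to -6.2 kcal/mol; the difference comes to 1.2 kcal/mol, and the lower value belongs to the formyl member. The hydrogen member's reaction energy less the formyl member's equals the energy of an exchange on paper, in which the hydrogen member's reaction runs forwards and the formyl member's backwards. Between electronic energy and free energy the shifts in reaction energy are +0.2 kcal/mol for the formyl member, -0.4 kcal/mol for the hydrogen member; with its sign, the difference is +1.8 kcal/mol before and +1.2 kcal/mol after the change, 0.6 kcal/mol apart. For 196 pairs from 185 reactions of the class, the median sizes are 0.5 kcal/mol for the shift of a reaction energy and 0.6 kcal/mol for the change of a difference; in eight pairs out of ten the change stays at 1.2 kcal/mol or less; 145 pairs can be ranked in electronic energy, and in free energy the ranking is unchanged in 136, reversed in none and lost, as too close, in 9; this pair was itself counted. Given a further pair from this class, the difference in free energy can be put equal to the one in electronic energy, a rule that is off by 1.2 kcal/mol or less eight times out of ten; in 136 of the 145 ranked pairs the lower member stays the same; single reaction energies are shifted no more than differences in this class: 0.5 kcal/mol against 0.6 kcal/mol in the median; the counts compare one setting with the other and give no verdict on the harmonic treatment. This pair's own difference changes by 0.6 kcal/mol between the two settings, within the rule's 1.2 kcal/mol; the ranking is the same both times: the formyl member lies lower in electronic energy and in free energy.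

How often such an estimate holds was counted on some computed cases of the class; for further cases it may hold less often.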